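`CN(C)C(=O)[CH:6]=[N+:9]=[N-:2].c1coc([C:5]#[CH:8])n1>>CN(C)C(=O)[C@@H:6]1[N:9]=[N:2][C:5](c2ncco2)=[CH:8]1`

`CN(C)C(=O)[CH:6]=[N+:9]=[N-:2].FC(F)[C:5]#[CH:8]>>CN(C)C(=O)[C@H:6]1[N:9]=[N:2][C:5](C(F)F)=[CH:8]1`

One class holds both reactions shown: taken from left to right as drawn, either one is a 1,3-dipolar cycloaddition of a diazo compound to an alkyne.

The oxazol-2-yl member and the difluoromethyl member have the same diazo compound on the left-hand side: C6 bears a hydrogen and a dimethylamide group and is double-bonded to N9, and N9, with a formal positive charge, is double-bonded to the terminal N2, with a formal negative charge. The second molecule on the left-hand side is in each case a terminal alkyne, in which C8 bears a hydrogen and is joined by a triple bond to C5. The right-hand side of each reaction is one neutral molecule with a ring of five atoms, running from C6 through N9, N2, C5 and C8 and back to C6. Two bonds stand on the right-hand side that the left-hand side lacks: C6-C8 forms and N2-C5 forms. No bond between labelled atoms is lost outright. C6-N9 drops to a single bond, C8-C5 drops from a triple to a double bond, and the formal charges on N9 and N2 are gone. The one group that is changed sits on C5. In the oxazol-2-yl member it is a five-membered ring attached through its carbon between ring oxygen and ring nitrogen; in the difluoromethyl member it is a carbon bearing two fluorines and a hydrogen. On the left-hand side this group stands on the alkyne carbon C5, on the right-hand side on the ring atom C5: on both sides it sits directly on an atom whose bonds change.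

The same structures, those optimised at B3LYP-D3(BJ)/def2-SVP, are used at both levels; the reaction energies compared are electronic ones, for the gas phase; lower means further towards the negative; at 1.0 kcal/mol or less apart, two reaction energies are too close to call; both reaction energies are defined alike: the difference between the separate, relaxed molecules of the two sides, with the left-hand side subtracted. At B3LYP-D3(BJ)/def2-SVP the reaction energy of the oxazol-2-yl member is -51.3 kcal/mol and that of the difluoromethyl member -52.9 kcal/mol: the difluoromethyl member is lower in reaction energy by 1.6 kcal/mol. The oxazol-2-yl member's reaction energy at B3LYP-D3(BJ)/def2-TZVP amounts to -45.1 kcal/mol, the difluoromethyl member's to -46.3 kcal/mol, so that the difluoromethyl member lies 1.2 kcal/mol lower. The difference, the difluoromethyl member's reaction energy less the oxazol-2-yl member's, is itself a reaction energy: that of a formal exchange, the difluoromethyl member's reaction run forwards and the oxazol-2-yl member's run backwards. The oxazol-2-yl member's reaction energy shifts by +6.2 kcal/mol between B3LYP-D3(BJ)/def2-SVP and B3LYP-D3(BJ)/def2-TZVP; the difluoromethyl member's shifts by +6.6 kcal/mol; that takes the difference from -1.6 kcal/mol to -1.2 kcal/mol: a change of 0.4 kcal/mol. From 491 reactions of this class 566 pairs were formed and counted: this change of level shifts a reaction energy by 5.3 kcal/mol and the difference within a pair by 0.6 kcal/mol, median sizes; in eight pairs out of ten the difference changes by at most 1.2 kcal/mol; for the 448 pairs that can be ranked at B3LYP-D3(BJ)/def2-SVP, the ranking at B3LYP-D3(BJ)/def2-TZVP is the same in 390, reversed in 3 and too close to call in 55; this pair was itself counted for the class. In the case of one more pair from this class, the difference at B3LYP-D3(BJ)/def2-SVP serves as the estimate at B3LYP-D3(BJ)/def2-TZVP, to within 1.2 kcal/mol eight times out of ten; in 390 of the 448 ranked pairs the lower member stays the same; single reaction energies are shifted at least twice as much, 5.3 kcal/mol against 0.6 kcal/mol in the median; the accuracy of either level is not what these counts test. For this pair the rule is off by 0.4 kcal/mol, a miss within the 1.2 kcal/mol that covers eight pairs in ten; the difluoromethyl member stays the lower member, at B3LYP-D3(BJ)/def2-SVP and at B3LYP-D3(BJ)/def2-TZVP.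

How often such an estimate holds was counted on some computed cases of the class; for further cases it may hold less often.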